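`C[C@@H:8]1[S:7][CH:9]=[C:3]1CC#N`

A methyl group and one hydrogen sit on C8 of the reactant `C[C@@H:8]1[S:7][CH:9]=[C:3]1CC#N`, a cyanomethyl group sits on C3, and one hydrogen sits on C9; the drawn product is `C/[CH:8]=[C:3](\CC#N)[CH:9]=[S:7]`. As drawn, from left to right, this step is a four-electron ring opening of a 2H-thiete. The four-membered ring of the reactant runs from S7 through C9 and C3 to C8, with a double bond between C9 and C3 and a stereocentre at C8. S7-C8 breaks, which opens the ring. C9-C3 drops to a single bond. S7-C9 rises to a double bond, so C9 ends up in a thioaldehyde group, and C3-C8 rises to a double bond that carries the methyl group on C8 and the cyanomethyl group on C3, these two groups cis as drawn. Gas phase, electronic energies, barriers from the reactant at its lowest located minimum; the geometries come from B3LYP-D3(BJ)/def2-SVP. At B3LYP-D3(BJ)/def2-SVP this step's barrier is 21.7 kcal/mol, at ωB97M-V/def2-TZVP 27.5 kcal/mol: a move by +5.8 kcal/mol. In its class 106 steps are computed alike, median move +6.3 kcal/mol; the middle eight tenths reach from +5.5 kcal/mol to +7.8 kcal/mol: this step lies inside that span. The class's median added to the barrier at B3LYP-D3(BJ)/def2-SVP estimates the barrier at ωB97M-V/def2-TZVP for a next step computed alike, 1.5 kcal/mol being the allowance: in eight of ten cases or more a counted step stayed within the allowance. Left as it stands, this step's 21.7 kcal/mol at B3LYP-D3(BJ)/def2-SVP lies 5.8 kcal/mol from its barrier at ωB97M-V/def2-TZVP; the sum with the median is 28.0 kcal/mol, 0.5 kcal/mol the distance left: within the allowance. This step is one of the 106 steps counted.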